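In `C[C@@H:1]1[CH2:4][C:3](c2ccoc2)=[N:5]1>>C/[CH:1]=[N:5]\[C:3](c1ccoc1)=[CH2:4]`, a methyl group and one hydrogen sit on C1, a furan ring sits on C3, and C4 is a methylene group bonded to both C1 and C3. N5 carries no substituent and is bonded to C1 and C3 alone. Four atoms make up the ring of the reactant: three carbons and one nitrogen. On the right of the arrow that ring is gone. C4-C1 breaks, C4-C3 rises to a double bond, N5-C1 rises to a double bond, and C3-N5 drops to a single bond. The atoms now form an open chain that runs from C1 through N5 and C3 to C4, with the methyl group still on C1 and the furan ring still on C3. The step drawn here, read from left to right, is a four-electron ring opening of a 1-azetine.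

How high is the saddle point between these two structures? From which minimum is the climb counted, and how far does the number move when the level of theory changes on the same geometries? Where does the step end, in energy, relative to where it began?

Unless something else is named, an energy here is an electronic energy at ωB97M-V/def2-TZVP on geometries from B3LYP-D3(BJ)/def2-SVP in the gas phase, and a barrier is counted from the reactant at its lowest located minimum. Counted in this way, the step has a barrier of 41.8 kcal/mol in electronic energy above the reactant at its lowest located minimum at ωB97M-V/def2-TZVP//B3LYP-D3(BJ)/def2-SVP in the gas phase. The path itself, traced from the saddle point toward the reactant, ends in a minimum of its own, and the count can start there too. From that point the calculation arrives at a barrier of 40.8 kcal/mol in electronic energy above the minimum at the reactant end of the path at ωB97M-V/def2-TZVP//B3LYP-D3(BJ)/def2-SVP in the gas phase.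

Next the zero returns to the one named at the start and the geometries stay fixed, while the level of the energy changes. On the geometries optimised at B3LYP-D3(BJ)/def2-SVP, the saddle point's and those of the minima on both sides, the barrier in electronic energy above the reactant at its lowest located minimum in the gas phase comes to 38.3 kcal/mol at B3LYP-D3(BJ)/def2-SVP, 37.3 kcal/mol at B3LYP-D3(BJ)/def2-TZVP, 42.7 kcal/mol at M06-2X/6-31G(d), 43.1 kcal/mol at ωB97X-D/6-311+G(d,p) and 41.8 kcal/mol at ωB97M-V/def2-TZVP. The level that supplied the geometries then serves as the reference for two comparisons. In electronic energy in the gas phase, the change from B3LYP-D3(BJ)/def2-SVP to M06-2X/6-31G(d)//B3LYP-D3(BJ)/def2-SVP raises the barrier, counted from the reactant at its lowest located minimum, by 4.4 kcal/mol. In the same way, in electronic energy in the gas phase, the change from B3LYP-D3(BJ)/def2-SVP to ωB97X-D/6-311+G(d,p)//B3LYP-D3(BJ)/def2-SVP raises the barrier, counted from the reactant at its lowest located minimum, by 4.7 kcal/mol.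

What remains is where the step leads: the open chain `[CH2:4]=[C:3](/[N:5]=[CH:1]\C)c1ccoc1`, with its two double bonds joined through N5 and C3. The step shows a reaction energy of -4.1 kcal/mol in electronic energy between the minima at the two ends of the path at B3LYP-D3(BJ)/def2-SVP in the gas phase. The step has a reaction energy of -0.2 kcal/mol in electronic energy between the minima at the two ends of the path at ωB97M-V/def2-TZVP//B3LYP-D3(BJ)/def2-SVP in the gas phase.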